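`C=C[N:5]=[N+:6]=[N-:8].C[C:2](C)=[CH2:9]`

The ring in which the bonds change is the ring of the reacting atoms at the saddle point, five atoms in all: N5, N6, N8, C9 and C2, as labelled in `C=C[N:5]=[N+:6]=[N-:8].C[C:2](C)=[CH2:9]>>C=C[N:5]1[N:6]=[N:8][CH2:9][C:2]1(C)C`.

The step drawn here, read from left to right, is a 1,3-dipolar cycloaddition of an azide to an alkene.

The azide is `C=C[N:5]=[N+:6]=[N-:8]`, vinyl azide. Its three nitrogens form a chain: N5 carries the vinyl group and is drawn double-bonded to N6, N6 carries a formal plus charge and is drawn double-bonded to N8, and N8 is the terminal nitrogen with a formal minus charge. The two carbons of the vinyl group have no labels, and their double bond is drawn the same on both sides of the arrow. The alkene is `[CH2:9]=[C:2](C)C`, isobutene. Its double bond joins C2 and C9. C2 carries two methyl groups and no hydrogen, and C9 is the methylene end with two hydrogens.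

The azide and the alkene join end to end. Two new bonds link the molecules: N5-C2 forms, and N8-C9 forms. N5-N6 drops to a single bond. C2-C9 drops to a single bond. N6-N8 is drawn as a double bond on both sides of the arrow. No bond is drawn as breaking, and every atom of both molecules ends up in the one product.

The product `C=C[N:5]1[N:6]=[N:8][CH2:9][C:2]1(C)C` holds a new five-membered ring of three nitrogens and two carbons. The vinyl group stays on N5, C2 is now a ring carbon bearing the two methyl groups, and N6 and N8 carry no formal charge.

Both barriers count from the separated molecules, at B3LYP-D3(BJ)/def2-SVP in the gas phase, with geometries and harmonic frequencies of that level; in this class two molecules meet at the saddle point.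

Zero-point energy is what a molecule's vibrations keep at absolute zero; a barrier takes in its change from starting point to saddle point.

A correction of +1.0 kcal/mol leads from 13.8 kcal/mol in electronic energy to 14.8 kcal/mol with zero-point energy.

In the 470 reactions counted for this class the median correction is +1.1 kcal/mol, four in five from +0.9 kcal/mol to +1.4 kcal/mol.

Adding 1.1 kcal/mol to the electronic barrier of each of these reactions gave the one with zero-point energy to within 0.3 kcal/mol in at least four cases in five: the margin to keep.

Here: 13.8 kcal/mol plus 1.1 kcal/mol makes 14.9 kcal/mol, against 14.8 kcal/mol computed: 0.1 kcal/mol apart, inside the margin. With the geometries unchanged, a better level, ωB97M-V/def2-TZVP, gives this step an electronic barrier of 20.9 kcal/mol.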